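`CC(=O)[CH:4]=[N+:3]=[N-:2].C/[N:5]=[CH:1]/CCC#N`

An acetyl group sits on C4 of the first molecule, a methyl group on N5 of the second, and a chain of two methylene groups ending in a cyano group on C1, the carbon bonded to N5: `CC(=O)[CH:4]=[N+:3]=[N-:2].C/[N:5]=[CH:1]/CCC#N>>CC(=O)[C@@H:4]1[N:3]=[N:2][N:5](C)[C@@H:1]1CCC#N`. As drawn, from left to right, this step is a 1,3-dipolar cycloaddition of a diazo compound to an imine. On the left, `CC(=O)[CH:4]=[N+:3]=[N-:2]` has a chain of C4, N3 and N2, with a formal plus charge on N3 and a formal minus charge on N2, and C4 also bears one hydrogen. Its partner `C/[N:5]=[CH:1]/CCC#N` is an open-chain imine with its double bond between C1 and N5, and C1 also bears one hydrogen. On the right stands one neutral molecule, `CC(=O)[C@@H:4]1[N:3]=[N:2][N:5](C)[C@@H:1]1CCC#N`, with a five-membered ring of two carbons and three nitrogens, running C4, N3, N2, N5, C1. Two bonds form. C4-C1 is the new bond between the two carbons, and N2-N5 is the new bond between the end nitrogen of the diazo unit and the imine nitrogen. C4-N3 drops to a single bond, and C1-N5 drops to a single bond. The formal charges are gone on the right, where N3 and N2 are joined by a double bond inside the ring. C4 and C1 are both drawn as stereocentres, each with its configuration given.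

The energies are electronic, in the gas phase; by reaction energy is meant the difference between the separate, relaxed molecules of the two sides; both levels are run on one set of geometries, from B3LYP-D3(BJ)/def2-SVP. This step's reaction energy is -8.9 kcal/mol at B3LYP/def2-SVP and -18.0 kcal/mol at B3LYP-D3(BJ)/def2-SVP; that is a shift of -9.1 kcal/mol. Within the class, over 68 counted steps, the shift has a median of -7.8 kcal/mol, eight of ten from -9.2 kcal/mol to -6.0 kcal/mol; this step is among those counted and lies inside that span. For a further step of this class, take 7.8 kcal/mol off its reaction energy at B3LYP/def2-SVP to estimate the one at B3LYP-D3(BJ)/def2-SVP, usually to within 1.8 kcal/mol (how far the span above reaches from its median); that margin is on the change of level alone. On this step: -8.9 kcal/mol less 7.8 kcal/mol gives -16.7 kcal/mol; at B3LYP-D3(BJ)/def2-SVP the calculation gives -18.0 kcal/mol, a gap of 1.3 kcal/mol, inside the margin.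

How often such an estimate holds was counted on some computed cases of the class; for further cases it may hold less often.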